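`[CH2:9]=[CH2:3].C1CCC([C:6](=[O:8])[O:1][OH:7])C1>>[CH2:9]1[CH2:3][O:7]1.C1CCC([C:6]([OH:8])=[O:1])C1`

`FC(F)(F)[CH:3]=[CH2:9].C1CCC([C:6](=[O:8])[O:1][OH:7])C1>>FC(F)(F)[C@H:3]1[CH2:9][O:7]1.C1CCC([C:6]([OH:8])=[O:1])C1`

Each of the two reactions drawn here, read from left to right, is an epoxidation of an alkene by a peracid (the Prilezhaev reaction).

The single change between the two structures is the group on C3: a hydrogen atom in the hydrogen member, a trifluoromethyl group in the trifluoromethyl member. The alkene is therefore ethene in the hydrogen member and, in the trifluoromethyl member, propene with three fluorine atoms on its terminal carbon. In each alkene, C9 is a methylene end joined to C3 by the double bond. The peracid is the same molecule in both members: a cyclopentane ring carries C6, which has a double bond to O8 and a single bond to O1; O1 is joined to O7, and O7 bears H7.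

In both members, C9-O7 and C3-O7 form, closing a three-membered ring of C9, C3 and O7. C9-C3 drops to a single bond. O7-O1 breaks and O7-H7 breaks, while H7-O8 forms. C6-O8 drops to a single bond, and O1-C6 rises to a double bond. The changed group therefore stands directly on C3, an atom that takes a new bond to oxygen. The trifluoromethyl carbon itself has no bond that forms or breaks.

The products are an epoxide and cyclopentanecarboxylic acid. The epoxide is oxirane in the hydrogen member; in the trifluoromethyl member it is oxirane with the trifluoromethyl group on C3, drawn with a defined configuration at that carbon.

For either member a barrier is the height above the separated molecules; gaps of 1.0 kcal/mol or less are left uncalled; the kind of energy and the medium stay the same throughout: electronic energy, in the gas phase; the geometries come from B3LYP-D3(BJ)/def2-SVP for both levels.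

At B3LYP-D3(BJ)/def2-SVP the barrier is 16.0 kcal/mol for the hydrogen member and 18.6 kcal/mol for the trifluoromethyl member; between the two lies a gap of 2.6 kcal/mol, the hydrogen member being the lower.

For the hydrogen member the barrier at ωB97M-V/def2-TZVP is 26.8 kcal/mol, for the trifluoromethyl member it is 31.2 kcal/mol, a gap of 4.4 kcal/mol with the hydrogen member as the lower.

From B3LYP-D3(BJ)/def2-SVP to ωB97M-V/def2-TZVP the hydrogen member's barrier moves by +10.8 kcal/mol and the trifluoromethyl member's by +12.6 kcal/mol: the gap (the trifluoromethyl member's barrier less the hydrogen member's) goes from +2.6 kcal/mol to +4.4 kcal/mol and so moves by 1.8 kcal/mol.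

Taking the counted pairs of the class together, 474 pairs of 397 reactions, a single barrier moves by a median of 11.5 kcal/mol, the gap of a pair by a median of 0.7 kcal/mol, signs left aside; eight of ten gaps stay within 1.3 kcal/mol; of the 354 pairs with a called gap at B3LYP-D3(BJ)/def2-SVP the order is the same at ωB97M-V/def2-TZVP for 334, the other way round for 2 and too close to call for 18; this pair is among those counted.

If a further pair of this class is in question, the estimate of the gap at ωB97M-V/def2-TZVP is the gap at B3LYP-D3(BJ)/def2-SVP, to within 1.3 kcal/mol in eight cases of ten; the barriers themselves move at least twice as far: 11.5 kcal/mol in the median against 0.7 kcal/mol; these numbers leave aside how near either level comes to the truth.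

Worked on this pair: a move of 1.8 kcal/mol, beyond the allowance of 1.3 kcal/mol; the order of the two holds, with the hydrogen member the lower at B3LYP-D3(BJ)/def2-SVP as at ωB97M-V/def2-TZVP.

How often such an estimate holds was counted on some computed cases of the class; for further cases it may hold less often.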